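`C[CH:2]=[N+:9]=[N-:5].COC[C:3]#[CH:1]`

Notes to self: two bonds have to be made, C2-C1 and N5-C3, in `C[CH:2]=[N+:9]=[N-:5].COC[C:3]#[CH:1]>>COC[C:3]1=[CH:1][C@H:2](C)[N:9]=[N:5]1`. Nothing is drawn as lost outright. C2-N9 drops to a single bond. C1-C3 goes from triple to double as drawn. N9-N5 is drawn double on both sides.

As drawn, from left to right, this step is a 1,3-dipolar cycloaddition of a diazo compound to an alkyne.

Read the partners atom by atom. In the diazo compound `C[CH:2]=[N+:9]=[N-:5]`, C2 carries a methyl group and one hydrogen, N9 is the middle nitrogen with a formal plus, and N5 is the terminal nitrogen with a formal minus. In the alkyne `[CH:1]#[C:3]COC`, C1 is the terminal carbon with its hydrogen, and C3 carries the methoxymethyl chain. Joining C2 to C1 and N5 to C3 closes a ring, and the sequence around it runs C3, C1, C2, N9, N5. The product `COC[C:3]1=[CH:1][C@H:2](C)[N:9]=[N:5]1` has a five-membered ring with two adjacent nitrogens and no formal charges. In it, C2 is a stereocentre bearing the methyl group, and C3 keeps the chain.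

Conventions for these notes, so I can trust them later: unless the sentence names something else, read every energy as electronic energy at B3LYP-D3(BJ)/def2-SVP in the gas phase and every barrier as measured from the complex of the two partners. Also, by bond order is meant the Wiberg bond order in the IAO basis.

Now the path, from the reactant end. What do C2-C1 and N5-C3 look like on the climb? 24% of the way along the stretch of the path in which the bonds change, the electronic energy at B3LYP-D3(BJ)/def2-SVP in the gas phase lies 13.0 kcal/mol above the complex of the two partners; C2-C1 measures 2.27 Å (bond order 0.25), N5-C3 measures 2.44 Å (0.18).

Where does the transition state lie? The transition state comes at 28% of the stretch of the path in which the bonds change. Judged by how far the bond changes have come at the transition state, 24% on average (under 40% early, over 60% late), the transition state is early; the per cent of the stretch says where it lies on the way, which is another measure.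

How high is the barrier? In the calculation the climb comes out as a 13.1 kcal/mol barrier above the complex of the two partners, in electronic energy at B3LYP-D3(BJ)/def2-SVP in the gas phase. Beside it stands a 15.3 kcal/mol barrier above the complex of the two partners, in electronic energy at ωB97M-V/def2-TZVP//B3LYP-D3(BJ)/def2-SVP in the gas phase.

Along the path the bonds change in one stage.

What do C2-C1 and N5-C3 look like on the far side of the transition state? 98% of the way along the stretch of the path in which the bonds change, the electronic energy at B3LYP-D3(BJ)/def2-SVP in the gas phase lies 42.0 kcal/mol below the complex of the two partners; C2-C1 measures 1.52 Å (bond order 1.00), N5-C3 measures 1.56 Å (0.98).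

From the point at 98% of that stretch the energy has 11.5 kcal/mol yet to fall to the minimum at the product end of the path. The calculation finds a reaction energy that comes to -53.5 kcal/mol between the minima at the two ends of the path, in electronic energy at B3LYP-D3(BJ)/def2-SVP in the gas phase.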